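Take the step as drawn, `CO[c:2]1c(=O)o[cH:6][cH:8][cH:7]1.FC(F)(F)[C:3]#[CH:5]>>CO[C@@:2]12C(=O)O[C@@H:6]([CH:8]=[CH:7]1)[C:3](C(F)(F)F)=[CH:5]2`: two bonds have to be made, C2-C5 and C6-C3, and no drawn bond has to break outright. The step drawn here, read from left to right, is a Diels-Alder reaction of a 2-pyrone with an alkyne.

What has to be known about the atoms? C2 carries the methoxy group and C3 carries the trifluoromethyl group, while C5 is the hydrogen-bearing end of the alkyne and C6 is bonded to the ring oxygen. C5-C3 is drawn triple on the left and double on the right. C2-C7 drops to a single bond, C8-C6 drops to a single bond, and C7-C8 rises to a double bond.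

The drawing leaves open how high the saddle point between the two ends stands. Even that question is unclear until it is made precise: height in which energy, counted from where, at which level, in which medium? The convention comes before any number: unless something else is named, an energy here is an electronic energy at ωB97M-V/def2-TZVP on geometries from B3LYP-D3(BJ)/def2-SVP in the gas phase, and a barrier is counted from the separated molecules. The calculation finds a barrier of 17.9 kcal/mol in electronic energy above the separated molecules at ωB97M-V/def2-TZVP//B3LYP-D3(BJ)/def2-SVP in the gas phase.

Is a bare electronic energy the right number to quote? Adding the zero-point term, the step has a barrier of 18.3 kcal/mol in electronic energy with zero-point energy above the separated molecules at ωB97M-V/def2-TZVP//B3LYP-D3(BJ)/def2-SVP in the gas phase. Passing to enthalpy, the saddle point stands at a barrier of 18.0 kcal/mol in enthalpy above the separated molecules at ωB97M-V/def2-TZVP//B3LYP-D3(BJ)/def2-SVP in the gas phase. The next kind is free energy, and here the step shows a barrier of 30.6 kcal/mol in free energy (harmonic, 1 atm) above the separated molecules at ωB97M-V/def2-TZVP//B3LYP-D3(BJ)/def2-SVP in the gas phase. Does the treatment of the low modes matter? The calculation arrives at a barrier of 31.5 kcal/mol in free energy (low modes after Grimme, 1 atm) above the separated molecules at ωB97M-V/def2-TZVP//B3LYP-D3(BJ)/def2-SVP in the gas phase.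

A pressure is still only one possible reference. The standard state of a free energy for dissolved molecules is a fixed concentration of each species, chosen by convention. On that footing the step carries a barrier of 28.7 kcal/mol in free energy (harmonic, 1 M) above the separated molecules at ωB97M-V/def2-TZVP//B3LYP-D3(BJ)/def2-SVP in the gas phase, and alongside it stands a barrier of 29.6 kcal/mol in free energy (low modes after Grimme, 1 M) above the separated molecules at ωB97M-V/def2-TZVP//B3LYP-D3(BJ)/def2-SVP in the gas phase.

What happens on the same geometries with another functional? The barrier in electronic energy above the separated molecules in the gas phase, always with the saddle point and the minima on both sides as optimised at B3LYP-D3(BJ)/def2-SVP, comes to 12.5 kcal/mol at B3LYP-D3(BJ)/def2-SVP, 15.9 kcal/mol at M06-2X/6-311+G(d,p), 10.5 kcal/mol at PBE0-D3(BJ)/def2-SVP and 17.9 kcal/mol at ωB97M-V/def2-TZVP. Taken one at a time, set against B3LYP-D3(BJ)/def2-SVP, M06-2X/6-311+G(d,p)//B3LYP-D3(BJ)/def2-SVP raises the barrier, counted from the separated molecules, by 3.4 kcal/mol, both in electronic energy in the gas phase, and set against B3LYP-D3(BJ)/def2-SVP, PBE0-D3(BJ)/def2-SVP//B3LYP-D3(BJ)/def2-SVP lowers the barrier, counted from the separated molecules, by 2.0 kcal/mol, both in electronic energy in the gas phase.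

What does a continuum do to the barrier? Going from the gas phase to a conductor-like polarizable continuum model of acetonitrile at B3LYP-D3(BJ)/def2-SVP, in electronic energy, raises the barrier, counted from the separated molecules, by 3.5 kcal/mol, and going from the gas phase to the SMD (solvation model based on density) continuum model of acetonitrile at B3LYP-D3(BJ)/def2-SVP, in electronic energy, raises the barrier, counted from the separated molecules, by 2.3 kcal/mol. Likewise, going from the gas phase to a conductor-like polarizable continuum model of toluene at B3LYP-D3(BJ)/def2-SVP, in electronic energy, raises the barrier, counted from the separated molecules, by 1.8 kcal/mol, and going from the gas phase to the SMD (solvation model based on density) continuum model of toluene at B3LYP-D3(BJ)/def2-SVP, in electronic energy, raises the barrier, counted from the separated molecules, by 1.2 kcal/mol.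

Where does the step lead? The path has a reaction energy in electronic energy between the minima at the two ends of the path at B3LYP-D3(BJ)/def2-SVP in the gas phase that comes to -34.0 kcal/mol. The step has a reaction energy in electronic energy between the minima at the two ends of the path at ωB97M-V/def2-TZVP//B3LYP-D3(BJ)/def2-SVP in the gas phase that comes to -39.3 kcal/mol.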